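Which bonds change when this ylide meets this bromoalkyne, and how far apart are the step's two reaction energies?

Take the groups on the reacting atoms straight from the drawing: `C/[N+:5]([CH2-:7])=[CH:6]\c1ccc(F)cc1.C[C:3]#[C:2]Br>>C[N:5]1[CH2:7][C:2](Br)=[C:3](C)[C@@H:6]1c1ccc(F)cc1`

As drawn, from left to right, this step is a 1,3-dipolar cycloaddition of an azomethine ylide to an alkyne.

The ylide holds the three-atom unit C7, N5 and C6. C7 is a methylene end with a formal negative charge. N5 carries the formal positive charge and a methyl group. C6 carries one hydrogen and a para-fluorophenyl group, and it is double-bonded to N5. The partner has its triple bond between C3 and C2, with a methyl group on C3 and a bromine atom on C2.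

The product side holds one neutral molecule, with a five-membered ring of N5, C7, C2, C3 and C6. Two bonds form. C6-C3 is the new bond between the aryl-bearing end of the ylide and the methyl-bearing alkyne carbon. C7-C2 is the new bond between the methylene end and the bromine-bearing alkyne carbon. No bond breaks outright. C6-N5 drops to a single bond, and the formal charges on N5 and C7 are gone. C3-C2, triple in the alkyne, is a double bond in the ring. C6 is the one stereocentre of the product, drawn with a defined configuration.

The level is B3LYP-D3(BJ)/def2-SVP in the gas phase, for geometries and harmonic frequencies too; for both reaction energies the reactant side's energy is taken off the product side's: a difference between the separate, relaxed molecules of the two sides; the class is one in which two molecules become one; each species counts as an ideal gas at 1 atm, 298.15 K. A correction of +16.8 kcal/mol leads from this step's reaction energy of -90.9 kcal/mol in electronic energy to -74.1 kcal/mol in free energy. The entropy term alone comes to +13.7 kcal/mol: the product is one molecule where two moved and turned freely, and that motion is now vibration; beside the entropy term stands +3.1 kcal/mol of zero-point energy and thermal enthalpy. Leaving the class aside and counting all 22,021 computed steps in which two molecules become one, none larger than 28 non-hydrogen atoms, the corrections centre on a median of +18.1 kcal/mol, with four in five between +16.1 kcal/mol and +19.7 kcal/mol; so a step of no known class is estimated by its electronic reaction energy plus 18.1 kcal/mol, with 2.0 kcal/mol as the margin. The margin is too narrow for some kinds of joining, though, whose correction is only about 15 kcal/mol. +17.9 kcal/mol is the median correction of 482 counted steps of this one class; four in five of them lie from +16.3 kcal/mol to +19.5 kcal/mol; this step's own correction lies inside that range. To estimate the reaction energy in free energy of a further step of this class, add 17.9 kcal/mol to its electronic reaction energy and allow 1.6 kcal/mol (how far that range reaches from its median); the margins told here describe the correction's spread, not the reaction energy's accuracy. For this step the count of molecules alone leads to -72.8 kcal/mol, the calculation to -74.1 kcal/mol: a gap of 1.3 kcal/mol, inside the count's margin of 2.0 kcal/mol. Worked with the class's median, -90.9 kcal/mol plus 17.9 kcal/mol comes to -73.0 kcal/mol, 1.1 kcal/mol from the computed -74.1 kcal/mol, inside the class's margin of 1.6 kcal/mol; of the two the class's rule lands nearer.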